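`c12c(cccc1)n[c:8]([NH:4][C:7](=[O:1])[c:3]1[cH:5]cc(cc1)CN1CCCCC1)[c:6](n2)N`

At C7 sit O1 and C3, a carbon of a benzene ring that carries a piperidine through a single carbon across from C3; at N4 sit H4 and C8, a carbon of a quinoxaline whose neighbour C6 bears an amino group. You asked what it costs to turn the bond between them, C7-N4. Here is the molecule: `c12c(cccc1)n[c:8]([NH:4][C:7](=[O:1])[c:3]1[cH:5]cc(cc1)CN1CCCCC1)[c:6](n2)N`

No bond forms or breaks: this is a turn around the carbon-nitrogen bond in an N-aryl amide. Read the drawing along C7-N4: the carbonyl half lies at C7, the quinoxaline half at N4. The origin of the structures and energies is the neural network potential OrbMol v2.

Before any number existed, the forecaster read the start as the ordinary secondary amide, with C8 on the side of O1 and H4 pointing away, and judged it unusually well stabilised: H4 could sit beside the ring nitrogen next to C8, and the amino group on C6 could lend a hydrogen to O1. The end, the forecaster reasoned, put the quinoxaline against the benzene ring, forcing both aryl groups to twist and losing that amino contact, which made it clearly uphill, well beyond what a plain aryl amide pays. At the saddle point the forecaster pictured the nitrogen electrons leaving the carbonyl. The electron-poor quinoxaline already competed for those electrons and the benzene ring fed the carbonyl, and the forecaster took both as weakening the amide link, with the quinoxaline also easing the turned form. The lost amino contact was thought to add back some cost, leaving a sizeable barrier from the start. The forecaster also pictured C7-N4 stretching at the saddle point as its partial double bond went.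

Here is what the calculation found along the path. The side of O1 is held by C8 at the start and by H4 at the end. At the start the dihedral angle O1-C7-N4-H4 is about 165°, at the saddle point 80°, at the end about 0°. At the transition state both groups on N4 lean toward O1, one on each face of the carbonyl plane. The torsion angle O1-C7-N4-C8 reads -53° at the saddle point, against about -10° at the start and about -150° at the end. C7-N4 measures 1.46 Å at the transition state, against 1.39 Å at the start and 1.40 Å at the end. For the axis at the transition state the forecast stood at 1.43 Å, 0.03 Å too short. At the start the angle sum at N4 is 360°, at the transition state about 340°, at the end 354°. C7-O1 is 1.21 Å at the start, 1.20 Å at the transition state and 1.21 Å at the end. A turn about C8-N4 comes with the motion. The twist about C8-N4 (zero when flat) goes from about 40° at the start to about 20° at the saddle point and to about 20° at the end. The group joined through C7-C3 turns as well. The tilt about C7-C3, counted from flat, is about 30° at the start, about 10° at the saddle and about 35° at the end.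

The potential approximates ωB97M-V with def2-TZVPD. Now for the cost you asked about. Barriers start from the first minimum, in gas-phase electronic energy, save where noted. The turn costs a barrier of 8.0 kcal/mol in electronic energy. A single initial conformer stands behind the barrier. On the barrier in electronic energy the forecaster named 17.0 kcal/mol, which is 9.0 kcal/mol too high. With vibrations counted, the step costs a free energy barrier of 8.3 kcal/mol at 298 K (Grimme's treatment of low modes). The second minimum sits 2.9 kcal/mol below the first in electronic energy. That leaves 10.9 kcal/mol in electronic energy for the reverse step. For the end minus the start in electronic energy the forecast stood at 8.0 kcal/mol, 10.9 kcal/mol too high. In free energy at 298 K, end minus start is -2.5 kcal/mol. Only one of the two ways over the top was computed.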